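The question is how high the barrier of `c1ccc(O)c2[C@@H]3CC[C@H](c12)[C@@H]3NC(=O)c1ccc(-[c:10]2[n:8][n:1][c:5]([n:4][n:6]2)C)cc1.C1C[C@@H]2C[C@H]1[CH:7]=[CH:11]2>>c1ccc(c2[C@H]3[C@@H](NC(=O)c4ccc(cc4)[C@:10]45[C@H:11]6[C@H]7C[C@@H]([C@H:7]6[C@:5]([N:1]=[N:8]4)([N:4]=[N:6]5)C)CC7)[C@@H](c12)CC3)O` is and how long the two forming bonds, C10-C11 and C5-C7, are at the saddle point.

The forecaster reasoned that the four nitrogens made the ring of the substrate a strong electron acceptor. The forecaster pictured C5 and C10 as the two ends of a diene, with the C11-C7 double bond of the norbornene adding across them. The forecaster judged that alkene reactive and expected an early transition state. The forecaster assumed that the methyl group on C5 and the aryl group on C10 would each reduce reactivity mildly, compared with hydrogens. It reasoned that the methyl group would donate electrons. It argued that both carbons would have to pyramidalise and that this would cost some of the aryl conjugation. The forecaster argued that a barrier counted from the bound pair of partners would lose the benefit of their binding. From these points the forecaster inferred a value for the barrier.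

To the forecaster the two ends of the ring were unequal. It expected a slightly uneven transition state. The forecaster judged C5 the more open end of the ring. It reasoned that attack at C5 would push developing negative charge through the ring onto C10. The forecaster thought the aryl group with its para carbonyl substituent could stabilise that charge there. It therefore expected C5-C7 to be the shorter of the two forming bonds. The forecaster expected C10-C11 to be the longer one, restrained by the aryl group and by the need to keep its conjugation. The forecaster assumed the alkene to be nearly symmetric and unpolarised, and it expected only a slight difference between the two.

As drawn, the step is a cycloaddition of an alkene to a tetrazine, as far as the bicycle that still holds nitrogen. In the reactants C5 bears the methyl group, C10 bears the aryl group, and C11 and C7 are the two alkene carbons of the norbornene. In the product C10-C11 and C5-C7 are new bonds, C11-C7 is a single bond, and N1-N8 and N6-N4 are double bonds.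

The neural network potential OrbMol v2 gave the geometries and energies. The potential was built to copy ωB97M-V with def2-TZVPD. Energies and geometries both include a correction from a small network trained on similar steps at the potential's target DFT level. Counting starts at the two partners' complex, with gas-phase electronic energy.

What is the barrier? The computation shows an activation barrier of 15.1 kcal/mol. The blind guess of 14.0 kcal/mol for the barrier came out 1.1 kcal/mol too low. The step comes with a -21.9 kcal/mol reaction energy between the path's two minima. The start is one located arrangement of the partners, in one conformer, which need not be the lowest.

What does the transition state look like? Bond orders (Wiberg) and charges were computed with GFN2-xTB. The two bonds that form carry a C10-C11 bond order of 0.26 in the transition state and a C5-C7 bond order of 0.30. The alkene bond shows a C11-C7 bond order of 1.52. Around C10 the ring has an N8-C10 bond order of 1.22 and a C10-N6 bond order of 1.26. Around C5 it has a C5-N1 bond order of 1.22 and a C5-N4 bond order of 1.25. The two nitrogen-nitrogen bonds show an N1-N8 bond order of 1.56 and an N6-N4 bond order of 1.51.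

How long are the two forming bonds? As a reference, the computation returns a C10-C11 separation of 1.56 Å in the path's last minimum and C5-C7 at 1.55 Å at the product end of the path. The computed saddle point shows C10-C11 measuring 2.20 Å. The forecast of 2.29 Å for C10-C11 ended up 0.09 Å too long. On the other side of the ring, the same structure shows a C5-C7 distance of 2.14 Å in the transition state. The forecast of 2.18 Å for C5-C7 was 0.04 Å too long.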